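At the reactant end of the path the molecule is a closed ring, and the step to be followed is `C[Si](C)(C)O[C@@H:7]1[CH:8]=[CH:4][C:2]1=O>>C[Si](C)(C)O/[CH:7]=[CH:8]/[CH:4]=[C:2]=O`. As drawn, from left to right, this step is an electrocyclic ring opening of a cyclobutenone to a vinylketene.

The reactant holds one four-membered ring, made of carbon atoms alone. Going round it, C2 carries the carbonyl oxygen, C4 and C8 each carry one hydrogen and are joined by the double bond of the ring, and C7 carries one hydrogen and the oxygen of the trimethylsilyl ether. C7 is also bonded to C2, and this link completes the ring.

Now read the right side of the arrow. The ring is gone, and an open chain runs from C7 through C8 and C4 to C2. C2-C7 breaks. C8-C7 rises to a double bond, C4-C8 drops to a single bond, and C2-C4 rises to a double bond. C2 keeps its oxygen, so two double bonds meet at C2. The trimethylsilyl group stays on its oxygen, and that oxygen stays on C7. The bond to watch along the path is C2-C7. Energies are given in electronic energy at B3LYP-D3(BJ)/def2-SVP in the gas phase, unless something else is named, and a barrier is counted from the minimum at the reactant end of the path. Charges are IAO charges and bond orders are Wiberg bond orders in the IAO basis.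

What are the length and the bond order of C2-C7 at a point near the start of the stretch in which the bonds change? 2% into the stretch of the path in which the bonds change, the electronic energy at B3LYP-D3(BJ)/def2-SVP in the gas phase stands at 4.5 kcal/mol above the minimum at the reactant end of the path; C2-C7 is 1.66 Å long (bond order 0.83).

How high is the barrier on the way to breaking C2-C7? The calculation gives a 19.9 kcal/mol barrier at B3LYP-D3(BJ)/def2-SVP in the gas phase, in electronic energy, above the minimum at the reactant end of the path. Beside it stands a 23.7 kcal/mol barrier at ωB97M-V/def2-TZVP//B3LYP-D3(BJ)/def2-SVP in the gas phase, in electronic energy, above the minimum at the reactant end of the path.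

At which place in the stretch does C2-C7 stand midway between its two ends? C2-C7 is half changed at 53% of the stretch of the path in which the bonds change. The path runs in one stage.

Where does the transition state lie? The transition state comes at 56% of the stretch of the path in which the bonds change. Judged by how far the bond change has come at the transition state, 55% (under 40% early, over 60% late), the transition state is central; the per cent of the stretch says where it lies on the way, which is another measure. The atoms to look at there are C2 and C7, the two ends of the bond that breaks. 56% into the stretch of the path in which the bonds change, the electronic energy at B3LYP-D3(BJ)/def2-SVP in the gas phase stands at 19.9 kcal/mol above the minimum at the reactant end of the path; C2-C7 is 2.08 Å long (bond order 0.42). The path goes on beyond the point at 56% of that stretch: the energy there is still 26.7 kcal/mol above the minimum at the product end of the path. From reactant to product the calculation finds a -6.8 kcal/mol reaction energy at B3LYP-D3(BJ)/def2-SVP in the gas phase, in electronic energy, between the minima at the two ends of the path.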